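`C=[C:8](N)[CH2:7][C-:4]=[NH2+:2]`

Read from the drawing, the groups at the reacting atoms are an amino group and a methylene end on C8, two hydrogens on C7, and a doubly bound nitrogen, N2, on C4: `C=[C:8](N)[CH2:7][C-:4]=[NH2+:2]>>C=[C:8](N)[C:4]([NH2:2])=[CH2:7]`. A class here gathers steps in which the same bonds change; in this step a carbon-carbon bond forms, a carbon-carbon bond breaks, a carbon-carbon single bond becomes a double bond and a carbon-nitrogen double bond becomes a single bond; its fellow members are steps that start from one molecule, from a public data set, recomputed here. The sorting looks at the changing bonds and at which of them share an atom, at nothing beyond in the molecule; the members hold up to 10 non-hydrogen atoms.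

The reactant is an open chain of four carbon atoms, and two of those carbons bear a nitrogen. C7 is the methylene link between C8 and C4. C4 has no hydrogen and carries a formal negative charge; N2, its neighbour, has two hydrogens and carries a formal positive charge, and these two charges cancel. The unit made up of C8, its amino group and its methylene end passes from C7 to C4. C8-C7 breaks and C4-C8 forms in the same step, while C4-N2 drops to a single bond and C4-C7 rises to a double bond. At the saddle point C4, C7 and C8 form a three-membered ring, with N2 outside it. The product is an uncharged diene: the new bond joins the two carbons that bear amino groups, and C7 is now a methylene end on C4.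

Both barriers are electronic energies in the gas phase, counted from the minimum at the reactant end of the path, on geometries from B3LYP-D3(BJ)/def2-SVP. From B3LYP-D3(BJ)/def2-SVP to ωB97M-V/def2-TZVP this step's barrier goes from 40.8 kcal/mol to 42.7 kcal/mol: by +1.9 kcal/mol. Over 137 steps of the class, computed alike, that change has a median of +3.5 kcal/mol; its middle eight tenths run from +1.8 kcal/mol to +5.4 kcal/mol: this step lies inside that span. For a next step of this class computed alike, add the class's median to its barrier at B3LYP-D3(BJ)/def2-SVP and allow 1.9 kcal/mol either way for the barrier at ωB97M-V/def2-TZVP: eight of ten or more of the counted steps lay inside. This step's own barriers, 40.8 kcal/mol at B3LYP-D3(BJ)/def2-SVP and 42.7 kcal/mol at ωB97M-V/def2-TZVP, differ by 1.9 kcal/mol; the class's median added gives a sum of 44.3 kcal/mol, 1.6 kcal/mol away: within the allowance. The 137 steps counted include this step.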